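Bonds to account for in `Clc1ccc([C:5]#[N+:7][S-:8])cc1.CS[C:4]#[C:9]C>>CS[c:4]1[c:5](-c2ccc(Cl)cc2)[n:7][s:8][c:9]1C`: C5-C4 and S8-C9, which form, then C5-N7 and C4-C9, which change order.

As drawn, from left to right, this step is a 1,3-dipolar cycloaddition of a nitrile sulfide to an alkyne.

The left molecule has a three-atom chain of C5, N7 and S8. C5 is joined to N7 by a triple bond, and N7 is joined to S8 by a single bond. N7 carries a formal plus charge and S8 a formal minus charge. C5 has one further substituent, a phenyl ring with a chlorine atom para to the point of attachment.

The right molecule is an alkyne whose two triple-bonded carbons are C4 and C9. C4 bears a methylthio group, attached through its sulfur atom, and C9 bears a methyl group. The two alkyne carbons carry different groups, so the labels matter here: C4 pairs with C5, and C9 pairs with S8.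

Two bonds form. C5-C4 joins the carbon bearing the chlorophenyl ring to the carbon bearing the methylthio group. S8-C9 joins the terminal sulfur of the chain to the carbon bearing the methyl group. N7 gains no new partner. C5-N7 is drawn as a triple bond on the left and as a ring bond on the right, and so is C4-C9.

The product has one new five-membered ring, made up of C4, C5, N7, S8 and C9. In it, C4 bears the methylthio group, C5 the chlorophenyl ring and C9 the methyl group, while N7 and S8 carry no substituent and no formal charge.

Both barriers count from the separated molecules, at B3LYP-D3(BJ)/def2-SVP in the gas phase, with geometries and harmonic frequencies of that level; in this class two molecules meet at the saddle point. Added here is the change in zero-point energy, the energy that a molecule's vibrations keep even at absolute zero. 7.6 kcal/mol in electronic energy, 8.1 kcal/mol with zero-point energy: a correction of +0.5 kcal/mol. Four in five of 337 counted reactions of the class show a correction from +0.3 kcal/mol to +0.8 kcal/mol, median +0.5 kcal/mol. What to try on a further reaction of the class: add 0.5 kcal/mol, allow a margin of 0.3 kcal/mol; at least four cases in five stayed inside that. Here: 8.1 kcal/mol by the sum, 8.1 kcal/mol by the calculation: 0.0 kcal/mol apart, inside the margin.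

How often such an estimate holds was counted on some computed cases of the class; for further cases it may hold less often.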